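`C/[CH:7]=[N+:5]1/CCC(=O)[N-:6]1.[CH2:1]=[O:2]`

One change between the two structures: the group on C7 is methyl in one member and phenyl in the other, and everything else stays put. Drawn out, the methyl member is `C/[CH:7]=[N+:5]1/CCC(=O)[N-:6]1.[CH2:1]=[O:2]>>C[C@@H:7]1[N:5]2CCC(=O)[N:6]2[CH2:1][O:2]1` and the phenyl member is `O=C1CC/[N+:5](=[CH:7]/c2ccccc2)[N-:6]1.[CH2:1]=[O:2]>>O=C1CC[N:5]2[C@H:7](c3ccccc3)[O:2][CH2:1][N:6]12`.

Note to self, read the drawing properly. The partner that meets formaldehyde, `C/[CH:7]=[N+:5]1/CCC(=O)[N-:6]1` in the methyl case, has a ring of five atoms. N5 and N6 sit side by side in that ring, with a carbonyl group on N6 and two methylene groups running from that carbonyl to N5. N5 carries the formal plus charge and a double bond out of the ring to C7, and N6 carries the formal minus charge. Formaldehyde brings C1 and O2.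

Two bonds form: C7-O2 and N6-C1. C7-N5 and O2-C1 each drop to a single bond. The product has two rings of five atoms.

The varied group sits directly on C7, an atom that takes a new bond. The other new bond starts at N6, and N6 is joined to N5, which is joined to C7.

Open questions. What does swapping methyl for phenyl do to the barrier? How long is each new bond at the transition state of each member? What charge sits on C7? Where does the step end?

Energies now. What follows is electronic energy at ωB97M-V/def2-TZVP on geometries from B3LYP-D3(BJ)/def2-SVP in the gas phase, with each barrier counted from the separated molecules, wherever nothing else is named. Going from the methyl member to the phenyl member raises the barrier in electronic energy above the separated molecules at ωB97M-V/def2-TZVP//B3LYP-D3(BJ)/def2-SVP in the gas phase by 1.7 kcal/mol, from 1.9 kcal/mol to 3.6 kcal/mol. The geometry calculation carries its own pair of barriers: the barrier in electronic energy above the separated molecules at B3LYP-D3(BJ)/def2-SVP in the gas phase for the phenyl member, 3.6 kcal/mol, is higher than that for the methyl member, 0.6 kcal/mol.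

Then the saddle points, one new bond at a time. By bond order is meant the Wiberg bond order in the IAO basis, by charge the IAO charge, at B3LYP-D3(BJ)/def2-SVP. The group stands on C7, and the length to ask about now is C7-O2. C7-O2 at the transition state of the phenyl member, 2.07 Å, is longer than that bond at the transition state of the methyl member, 2.03 Å. Next comes the other end of formaldehyde, where C1 meets N6. N6-C1 at the transition state of the methyl member, 1.89 Å, is longer than that bond at the transition state of the phenyl member, 1.82 Å. Placing each saddle point on its path, the transition state is central in both members.

Charges, starting at the atom with the varied group: the calculation has 0.11 e on C7 at the transition state of the methyl member and 0.09 e on C7 at the transition state of the phenyl member. Then the atoms at the ends of the new bonds besides C7: the two members are about the same in the charge on N6, the charge on O2 and the charge on C1, all at the transition state.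

Where does the step end? The reaction energy in electronic energy between the separate, relaxed molecules of the two sides at ωB97M-V/def2-TZVP//B3LYP-D3(BJ)/def2-SVP in the gas phase for the methyl member, -30.9 kcal/mol, and that for the phenyl member, -30.7 kcal/mol, are about the same.

And the N6-C1 distance at the transition state, does it go along with the barrier here?

In this pair the lower barrier in electronic energy above the separated molecules at ωB97M-V/def2-TZVP//B3LYP-D3(BJ)/def2-SVP in the gas phase goes with the longer N6-C1 distance at the transition state.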